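`C[C:3](C)=[N+:1](C1CC1)[BH3-:9]>>C[CH:3](C)[N:1](C1CC1)[BH2:9]`

`CC(C)[N+:1]([BH3-:9])=[C:3](C)C>>CC(C)[N:1]([BH2:9])[CH:3](C)C`

The two reactions drawn here belong to one class: read from left to right, each is a hydride shift from boron to carbon in the Lewis adduct of a borane and an imine.

The single change between the two structures is the group on N1: a three-membered carbon ring in the cyclopropyl member, an isopropyl group in the isopropyl member. Everything else in the two drawings is the same. Each reactant has boron B9 bound to the imine nitrogen N1, with B9 carrying three hydrogens and a formal negative charge, and N1 a formal positive charge. N1 is joined by a double bond to C3, which bears two methyl groups. In both members the H9-C3 bond forms and the B9-H9 bond breaks, and the C3-N1 bond drops to a single bond. The varied group stands next to the reacting atoms: N1 is directly bonded to C3, which gains a bond, and to B9, which loses one. Each product is neutral. Its N1 carries B9, now with two hydrogens, the varied group, and an isopropyl group built on C3, which holds the former H9.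

The two barriers have one kind of zero: the reactant at its lowest located minimum; two barriers that lie 1.0 kcal/mol or less apart count as too close to call; every barrier below is an electronic energy at B3LYP-D3(BJ)/def2-SVP; no structure is optimised anew in the solvent model: the geometries are the gas-phase ones.

The cyclopropyl member's barrier stands at 25.4 kcal/mol and the isopropyl member's at 27.0 kcal/mol in the gas phase: the two lie 1.6 kcal/mol apart, and the cyclopropyl member has the lower barrier.

For the cyclopropyl member the barrier in a conductor-like polarizable continuum model of acetonitrile is 28.8 kcal/mol, for the isopropyl member it is 29.5 kcal/mol; the gap, 0.7 kcal/mol, is too close to call.

The cyclopropyl member's barrier moves by +3.4 kcal/mol from the gas phase to the conductor-like model of acetonitrile, the isopropyl member's by +2.5 kcal/mol; the gap between the two, counted as the isopropyl member's barrier less the cyclopropyl member's, changes from +1.6 kcal/mol to +0.7 kcal/mol, by 0.9 kcal/mol.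

Over 115 counted pairs, made of 80 reactions of this class, the median size of a barrier's move is 2.7 kcal/mol, that of a gap's move 0.5 kcal/mol; 1.0 kcal/mol or less holds for eight of ten gaps; where the gap is called in the gas phase, in 75 pairs, the order holds in the conductor-like model of acetonitrile in 65, turns in none and is too close to call in 10; this pair is one of those counted.

With a further pair of the class in view, the gap in the gas phase carries over to the conductor-like model of acetonitrile as it is, within 1.0 kcal/mol in eight cases of ten; a barrier by itself moves by 2.7 kcal/mol in the median, at least twice as far as a gap (0.5 kcal/mol); these numbers leave aside how near the continuum model comes to the truth.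

Here the gap moves by 0.9 kcal/mol and so lies within the 1.0 kcal/mol that eight of ten keep; the cyclopropyl member has the lower barrier in the gas phase; in the conductor-like model of acetonitrile the two are too close to call.

How often such an estimate holds was counted on some computed cases of the class; for further cases it may hold less often.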